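Seeing only the structures, the forecaster pictured a single four-centre fragmentation. The starting material `C[NH:5][C:9](=[O:7])[CH2:3][CH:6]=O` carries a methylamino nitrogen N5 on the amide carbon C9, a methylene carbon C3 next to C9, and an aldehyde carbon C6 on C3. The products are `[O:7]=[C:9]=[CH2:3]` and `C[NH:5][CH:6]=O`. Reading one side against the other, N5-C6 forms, C3-C6 breaks and N5-C9 breaks, and C3-C9 rises to a double bond. The four atoms N5, C9, C3 and C6 make up the ring of the transition state.

The forecaster reasoned that an exchange of sigma bonds in so small a ring should be costly, since the orbitals could not align well there. It reasoned further that the conjugation of N5 with the carbonyl group at C9 would have to be given up before the new amide at C6 could be established. The forecaster thought that the nucleophilic nitrogen and the electrophilic aldehyde carbon should temper the cost. On these arguments a high barrier was expected, tempered by that polar assistance. The forecaster assumed that splitting one molecule into two should cost energy, mistakenly counting a net loss of amide conjugation although one product is itself an amide, and it reasoned that the transition state should nevertheless be called central. Both bonds at nitrogen were expected to be stretched at the saddle point. The forecaster held that the breaking bond to C9 should be the longer of the two, since it would have to be loosened to free the nitrogen lone pair for the attack on C6.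

The geometry comes next. At the start of the path the calculation gives an N5-C9 distance of 1.35 Å at the reactant end of the path and a C3-C6 distance of 1.51 Å. The saddle point of the calculation shows N5-C6 at 1.65 Å and C3-C6 at 2.06 Å and N5-C9 at 1.56 Å at the transition state. Once the fragments have parted, the calculation gives an N5-C6 distance of 1.36 Å at the product end of the path.

How far has each bond gone at that point? For what follows, the charges are IAO charges and the bond orders are of Wiberg's kind, in the IAO basis, at B3LYP-D3(BJ)/def2-SVP. By the calculation, N5-C6 has made 54% of its change in bond order at the transition state, and C3-C6 has made 56% of its change in bond order. For the amide bond, N5-C9 has made 39% of its change in bond order. Over the ring, on average the three forming and breaking bonds stand at 49% of their change in bond order. In the calculation the bond order of N5-C9 at the transition state, 0.77, is larger than that of C3-C6, 0.45. The emerging ketene unit appears in the calculation as C3-C9 with a bond order of 1.24 at the transition state and C9-O7 with a bond order of 1.79. As for the course of the path, along the path the bonds change in one stage, and along the path C3-C6 and N5-C6 change together. The charges tell where the electrons go. On the methylene carbon the calculation gives a charge of -0.35 e on C3 at the reactant end of the path and a charge of -0.47 e on C3 at the transition state. On nitrogen it gives a charge of -0.32 e on N5 at the reactant end of the path and a charge of -0.21 e on N5 at the transition state.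

What remains is the height of the saddle point. Here energies are given in electronic energy at ωB97M-V/def2-TZVP//B3LYP-D3(BJ)/def2-SVP in the gas phase, unless something else is named, and a barrier is counted from the minimum at the reactant end of the path. According to the calculation, on this one geometry the barrier in electronic energy above the minimum at the reactant end of the path in the gas phase comes to 56.8 kcal/mol at B3LYP-D3(BJ)/def2-SVP, 56.4 kcal/mol at M06-2X/def2-TZVP and 57.5 kcal/mol at ωB97M-V/def2-TZVP. For the fragmentation as a whole the calculation gives a reaction energy of 22.3 kcal/mol in electronic energy between the minima at the two ends of the path at ωB97M-V/def2-TZVP//B3LYP-D3(BJ)/def2-SVP in the gas phase.

The verdicts can now be taken item by item. On the place of the saddle point along the path, the blind forecast that the transition state would be central holds: this is a central transition state. On the bond from nitrogen to the aldehyde carbon, the blind forecast of 1.80 Å for N5-C6 at the transition state came out 0.15 Å too long, which counts as a hit. On the amide bond, the forecast of 1.90 Å for N5-C9 came out 0.34 Å too long. On the energy, the blind forecast of 48.0 kcal/mol for the barrier in electronic energy above the minimum at the reactant end of the path at ωB97M-V/def2-TZVP//B3LYP-D3(BJ)/def2-SVP in the gas phase came out 9.5 kcal/mol too low.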